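`C[C:2]#[N+:3][CH2-:7].C[C:5]#[C:9]Br`

Methyl groups on C2 and C5, bromine on C9 and two hydrogens on C7: that is what the reaction `C[C:2]#[N+:3][CH2-:7].C[C:5]#[C:9]Br>>C[C:2]1=[N:3][CH2:7][C:9](Br)=[C:5]1C` places on its reacting atoms.

What does the three-atom chain look like? It runs from C2 through N3 to C7. C2 is joined to N3 by a triple bond, and N3 carries the formal positive charge. C7 is a methylene end, bonded singly to N3, and it carries the formal negative charge. The chain has two carbon ends, one with a methyl group and one with two hydrogens.

And the other molecule? It has a triple bond between C5 and C9, with a methyl group at one end and bromine at the other. None of its atoms carries a formal charge.

Which end meets which? The drawn product settles this. C2 is bonded to C5, which makes the two methyl-bearing carbons adjacent, and C7 is bonded to C9, which puts the methylene carbon beside the bromine-bearing one. C2-C5 forms and C7-C9 forms: two bonds form, and each molecule uses both of its ends.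

What ring results? Going round it gives C2, N3, C7, C9, C5 and back to C2: a five-membered ring of four carbons and one nitrogen. C5-C9 drops from a triple to a double bond and stays in the ring, with methyl on C5 and bromine on C9. The link from C2 to N3 is a double bond as drawn, C7 is a ring methylene between N3 and C9, and the product carries no formal charges.

How high is the saddle point on the way from the two molecules to this ring?

Each number in a solvent rests on single points at the gas-phase geometries, in electronic energy at B3LYP-D3(BJ)/def2-SVP, and is set against the gas phase; the barrier is counted from the complex of the two partners; up to 0.5 kcal/mol counts as about the same.

The calculation finds a barrier of 11.7 kcal/mol in the gas phase for this step.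

In the conductor-like model acetonitrile lowers the barrier by 0.3 kcal/mol and toluene lowers it by 0.1 kcal/mol: both count as about the same as in the gas phase.

In SMD acetonitrile lowers the barrier by 0.4 kcal/mol and toluene leaves it unchanged to the tenth of a kcal/mol: both count as about the same as in the gas phase.

Which of the two continuum models is used, the conductor-like one or SMD, moves the barrier by no more than 0.5 kcal/mol for either solvent.

The charges are IAO charges.

The labelled atoms are C2, N3 and C7 of the three-atom chain, with C5 and C9 at the ends of the triple bond of the bromine-bearing molecule; C2-C5 and C7-C9 form, C5-C9 drops from a triple to a double bond, and C7-N3 is drawn as a single bond on both sides.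

The labelled atoms bear about as much charge, whatever its sign, at the transition state as at the reactant end of the path.

In every 100 steps computed alike whose labelled atoms bear about as much charge, signs aside, at the transition state, acetonitrile in the conductor-like model lowers the barrier in 55, raises it in 12 and leaves it about the same in 33: this step belongs to the 33 with about the same barrier; in SMD acetonitrile leaves this step's barrier about the same.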